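Student: In this nitro-substituted allyl aryl ether, where can the allyl group go, and how high does each route come out?

Let us begin with what is drawn. The starting ether is `O=[N+]([O-])[c:11]1[c:8]([O:6][CH2:1][CH:4]=[CH2:3])[cH:9][cH:12][cH:10][cH:5]1`. The oxygen O6 sits on ring carbon C8 and carries an allyl chain, C1 next to the oxygen, C4 in the middle, C3 at the free end. C8 has two ring neighbours. One is C9, which bears a hydrogen. The other is C11, which bears the nitro group.

In each of the four paths O6-C1 breaks and C3 is joined to a ring carbon. On path 1 and path 2 the new bond is C9-C3, and the product is a dienone with a hydrogen on the allylated carbon, for example `[CH2:1]=[CH:4][CH2:3][C@@H:9]1[CH:12]=[CH:10][CH:5]=[C:11]([N+](=O)[O-])[C:8]1=[O:6]`. On path 3 and path 4 the new bond is C11-C3, and the allyl chain and the nitro group end up on the same carbon, as in `C=CC[C@]1([N+](=O)[O-])C=CC=CC1=O`. Six of the reacting atoms form a ring at each transition state. That ring is a chair on path 1 and path 3 and a boat on path 2 and path 4.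

From the structures alone, the forecaster reasoned that the site of attack should matter most. It expected attack at C11 to build a quaternary carbon and to turn the nitro group out of conjugation. It also thought that a ring carbon bearing the nitro group would give electron density to the forming bond less readily. Within each pair the chair should lie below the boat, in the forecaster's view. The forecaster judged that the penalty for the site would exceed the gap between chair and boat.

Before any energy, the convention: energies are given in electronic energy at ωB97M-V/def2-TZVP//B3LYP-D3(BJ)/def2-SVP in the gas phase, unless something else is named, and a barrier is counted from the reactant at its lowest located minimum. On the ranking, the blind forecast that the barriers would rise in the order path 1, path 2, path 3 and path 4 does not hold: in rising order of the barrier in electronic energy above the reactant at its lowest located minimum at ωB97M-V/def2-TZVP//B3LYP-D3(BJ)/def2-SVP in the gas phase: path 3, 39.0 kcal/mol, and path 1, 39.8 kcal/mol, about the same; path 4, 43.7 kcal/mol, and path 2, 44.0 kcal/mol, about the same.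

For the two chair routes, the barrier in electronic energy above the reactant at its lowest located minimum at ωB97M-V/def2-TZVP//B3LYP-D3(BJ)/def2-SVP in the gas phase of path 3 and that of path 1 lie 0.8 kcal/mol apart, which counts as about the same. In the calculation, path 3 and path 1 lie too close to name a winner. Between chair and boat at C11, the barrier in electronic energy above the reactant at its lowest located minimum at ωB97M-V/def2-TZVP//B3LYP-D3(BJ)/def2-SVP in the gas phase of path 4 lies 4.7 kcal/mol above that of path 3.

Now follow each path to its saddle point. The optimised structure of the chair at C9 has C9-C3 at 2.21 Å and O6-C1 at 2.16 Å at the transition state of path 1. The boat at C11 shows C11-C3 at 2.27 Å and O6-C1 at 2.30 Å at the transition state of path 4. The chair at C11 comes with C11-C3 at 2.19 Å and O6-C1 at 2.20 Å at the transition state of path 3, and the boat at C9 with C9-C3 at 2.26 Å and O6-C1 at 2.25 Å at the transition state of path 2.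

How far have the bonds come? A word on the measure: bond orders are Wiberg bond orders in the IAO basis, at B3LYP-D3(BJ)/def2-SVP. By that measure, the two forming and breaking bonds have made 55% of their change in bond order on average at the transition state of path 1, and at the transition state of path 1, C9-C3 is less advanced than O6-C1. At the nitro-bearing carbon, the two forming and breaking bonds have made 56% of their change in bond order on average at the transition state of path 3, and at the transition state of path 3, O6-C1 is further along than C11-C3. As for position, the transition state is central in all four paths.

Does the length of the breaking bond at the transition state go along with the barrier?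

Among the four paths, in every pair that differs in both, the lower barrier in electronic energy above the reactant at its lowest located minimum at ωB97M-V/def2-TZVP//B3LYP-D3(BJ)/def2-SVP in the gas phase goes with the shorter O6-C1 distance at the transition state.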